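`CCC[NH2+:1][BH3-:9].C1CC1[N:3]=[CH2:8]>>CCC[NH:1][BH2:9].C1CC1[NH:3][CH3:8]`

`CCC[NH2+:1][BH3-:9].N#CC[N:3]=[CH2:8]>>CCC[NH:1][BH2:9].N#CC[NH:3][CH3:8]`

Taken from left to right as drawn, the one reaction is a transfer of two hydrogens from an amine borane to an imine and so is the other.

A single group separates the two reactions: the substituent on N3 of the imine, a cyclopropyl ring in the cyclopropyl member and a cyanomethyl group in the cyanomethyl member. On the left-hand side of each stand two molecules: the amine borane, with a propyl chain on N1, H1 on N1 and H9 on B9, formally positive at N1 and negative at B9; and the imine, with its double bond C8-N3 ending in the methylene carbon C8. On the right-hand side stand two molecules again: one holds N1 and B9, carries no formal charge and has lost H1 and H9; the other is a secondary amine, with the former H1 on N3 and with C8 now a methyl carbon bearing the former H9. In both members H1-N3 and H9-C8 form, H1-N1 and B9-H9 break, and C8-N3 drops to a single bond. On both sides the changed group is bonded directly to N3, an atom whose bonds change: through a carbon of the three-membered ring in the cyclopropyl member, and through a methylene carbon in the cyanomethyl member, whose cyano group stands one atom further off. On each side the group stands in a different molecule from N1 and B9.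

The same structures, those optimised in the gas phase, are used in both media; which member has the lower, that is the more negative, reaction energy is said only for differences above 1.0 kcal/mol; for both members the reaction energy is taken between the separate, relaxed molecules of the two sides, right-hand side less left-hand side; only the medium changes; the reaction energies stay electronic and at B3LYP-D3(BJ)/def2-SVP.

In the gas phase the cyclopropyl member shows a reaction energy of -28.8 kcal/mol, the cyanomethyl member one of -34.1 kcal/mol: a difference of 5.3 kcal/mol, and the cyanomethyl member lies lower.

In a conductor-like polarizable continuum model of toluene, -23.3 kcal/mol is computed as the reaction energy of the cyclopropyl member, -28.6 kcal/mol as that of the cyanomethyl member; the two differ by 5.3 kcal/mol, with the cyanomethyl member the lower.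

The difference, the cyanomethyl member's reaction energy less the cyclopropyl member's, is itself a reaction energy: that of a formal exchange, the cyanomethyl member's reaction run forwards and the cyclopropyl member's run backwards.

Putting the conductor-like model of toluene in place of the gas phase shifts the cyclopropyl member's reaction energy by +5.5 kcal/mol and the cyanomethyl member's by +5.5 kcal/mol; the difference is -5.3 kcal/mol both times: unchanged to the tenth.

The count for this class covers 151 pairs built from 125 reactions: by size, reaction energies shift by 6.0 kcal/mol in the median and differences change by 0.3 kcal/mol; eight in ten differences change by no more than 0.6 kcal/mol; a lower member can be named in the gas phase in 95 pairs: in the conductor-like model of toluene the same member is lower in 93, the other in none, and the call is too close in 2; this pair is part of that count.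

If the pair is a new one of this class, estimate the difference in the conductor-like model of toluene by the one in the gas phase; eight times out of ten the two lie within 0.6 kcal/mol; in 93 of the 95 ranked pairs the lower member stays the same; the 0.3 kcal/mol of a difference compares with 6.0 kcal/mol for a reaction energy on its own: at least double; agreement between the two settings is counted; the accuracy of the continuum model is a separate matter.

In this pair the difference is the same to the tenth at both settings, within the rule's 0.6 kcal/mol; in the gas phase as in the conductor-like model of toluene, the lower reaction energy belongs to the cyanomethyl member.

How often such an estimate holds was counted on some computed cases of the class; for further cases it may hold less often.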